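Student: When someone quotes "the barrier" for `FC(F)(F)[C:7]1=[CH:8][C@H:3]2O[C@@H:9]1[CH:4]=[CH:1]2>>FC(F)(F)[c:7]1[cH:8][cH:3]o[cH:9]1.[CH:1]#[CH:4]`, what exactly is that number?

Tutor: Begin with the bonds, because the number belongs to their change. C3-C1 and C9-C4 break, and no bond forms between atoms that were apart. C4-C1 goes from a double bond to a triple bond. C1 and C4 leave as `C#C`. In the ring that stays behind, C3-C8 rises to a double bond, C7-C9 rises to a double bond, and C8-C7 drops to a single bond. The five-membered ring with the oxygen and the trifluoromethyl group ends up as `FC(F)(F)c1ccoc1`.

The step drawn here, read from left to right, is a retro-Diels-Alder loss of an alkyne from a 7-oxanorbornadiene to a furan.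

Now your question can be put in pieces. How high is the saddle point between these two ends? Does that number stay put when the level of theory changes and the structures do not? And where does the step end?

One saddle point can carry several correct numbers, so a convention has to come first. Here, energies are given in electronic energy at ωB97M-V/def2-TZVP//B3LYP-D3(BJ)/def2-SVP in the gas phase, unless something else is named, and a barrier is counted from the reactant at its lowest located minimum. On that footing, the calculation finds a 41.9 kcal/mol barrier in electronic energy above the reactant at its lowest located minimum at ωB97M-V/def2-TZVP//B3LYP-D3(BJ)/def2-SVP in the gas phase. Notice that the quoted value names its kind of energy, its zero, its level and its medium, and each of those is part of its meaning.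

Next, keep the structures and vary the level alone. For this saddle point, with the saddle point and the minima on both sides kept as optimised at B3LYP-D3(BJ)/def2-SVP, the barrier in electronic energy above the reactant at its lowest located minimum in the gas phase comes to 36.7 kcal/mol at B3LYP-D3(BJ)/def2-SVP, 41.5 kcal/mol at PBE0-D3(BJ)/def2-TZVP, 42.5 kcal/mol at ωB97X-D/def2-TZVP and 41.9 kcal/mol at ωB97M-V/def2-TZVP.

Each value can also be read against the level that produced the geometries. Taking the first comparison, in electronic energy in the gas phase, the change from B3LYP-D3(BJ)/def2-SVP to PBE0-D3(BJ)/def2-TZVP//B3LYP-D3(BJ)/def2-SVP raises the barrier, counted from the reactant at its lowest located minimum, by 4.7 kcal/mol. Likewise, in electronic energy in the gas phase, the change from B3LYP-D3(BJ)/def2-SVP to ωB97X-D/def2-TZVP//B3LYP-D3(BJ)/def2-SVP raises the barrier, counted from the reactant at its lowest located minimum, by 5.8 kcal/mol.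

Last, where does the step lead? The path closes with a reaction energy in electronic energy between the minima at the two ends of the path at B3LYP-D3(BJ)/def2-SVP in the gas phase that comes to 10.2 kcal/mol. The calculation also has a reaction energy in electronic energy between the minima at the two ends of the path at ωB97M-V/def2-TZVP//B3LYP-D3(BJ)/def2-SVP in the gas phase that comes to 13.2 kcal/mol.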